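`[CH:3]#[N+:5][NH-:6].CCC[C:9](C)=[CH2:7]`

Question: how high is the barrier of this step, and in which kind of energy and from which starting point is that height counted? C3 carries one hydrogen and a triple bond to N5, which bears a formal positive charge. N5 is joined to N6, which carries one hydrogen and a formal negative charge. In the alkene, C7 is a methylene end, while C9 carries a methyl group and a propyl chain. Drawn in full, the step is `[CH:3]#[N+:5][NH-:6].CCC[C:9](C)=[CH2:7]>>CCC[C@:9]1(C)[NH:6][N:5]=[CH:3][CH2:7]1`. As drawn, from left to right, this step is a 1,3-dipolar cycloaddition of a nitrile imine to an alkene. The two new bonds are C3-C7 and N6-C9. C7-C9 drops to a single bond, and C3-N5 drops to a double bond. The product ring holds five atoms: C3, C7, C9, N6 and N5.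

The forecaster reasoned that the dipole was reactive and high in energy, with a small frontier-orbital gap. It expected only weak inductive donation from an alkene without conjugation. The forecaster thought that the two alkyl groups on C9 would add some cost and also stabilise partial positive character at that carbon. It concluded that these effects would roughly cancel. The forecaster reasoned that two pi bonds would be traded for two new sigma bonds. It judged the parent dipole a rather unstable species and expected the step to be strongly exothermic.

The setting, unless another is named: electronic energy, ωB97M-V/def2-TZVP//B3LYP-D3(BJ)/def2-SVP, the gas phase, with a barrier measured from the separated molecules. Counted this way, the calculation finds a barrier that comes to 9.2 kcal/mol in electronic energy above the separated molecules at ωB97M-V/def2-TZVP//B3LYP-D3(BJ)/def2-SVP in the gas phase. The blind forecast of 12.0 kcal/mol for the barrier in electronic energy above the separated molecules at ωB97M-V/def2-TZVP//B3LYP-D3(BJ)/def2-SVP in the gas phase proved 2.8 kcal/mol too high.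

Zero-point energy comes next, with a barrier that comes to 10.3 kcal/mol in electronic energy with zero-point energy above the separated molecules at ωB97M-V/def2-TZVP//B3LYP-D3(BJ)/def2-SVP in the gas phase. The enthalpy of activation is the difference in enthalpy between the transition state and its starting point, with zero-point and thermal vibrational energy included. Its value here is a barrier that comes to 9.8 kcal/mol in enthalpy above the separated molecules at ωB97M-V/def2-TZVP//B3LYP-D3(BJ)/def2-SVP in the gas phase. Free energy then brings a barrier that comes to 21.6 kcal/mol in free energy (harmonic, 1 atm) above the separated molecules at ωB97M-V/def2-TZVP//B3LYP-D3(BJ)/def2-SVP in the gas phase. A different treatment of the vibrations gives a barrier that comes to 21.9 kcal/mol in free energy (low modes after Grimme, 1 atm) above the separated molecules at ωB97M-V/def2-TZVP//B3LYP-D3(BJ)/def2-SVP in the gas phase. A change of standard state brings a barrier that comes to 19.7 kcal/mol in free energy (harmonic, 1 M) above the separated molecules at ωB97M-V/def2-TZVP//B3LYP-D3(BJ)/def2-SVP in the gas phase and a barrier that comes to 20.0 kcal/mol in free energy (low modes after Grimme, 1 M) above the separated molecules at ωB97M-V/def2-TZVP//B3LYP-D3(BJ)/def2-SVP in the gas phase.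

All of these values start from the separated molecules. The two partners also form a complex, and from that minimum the calculation yields a barrier that comes to 12.7 kcal/mol in electronic energy above the complex of the two partners at ωB97M-V/def2-TZVP//B3LYP-D3(BJ)/def2-SVP in the gas phase. In free energy, the same zero gives a barrier that comes to 15.9 kcal/mol in free energy (harmonic, 1 atm) above the complex of the two partners at ωB97M-V/def2-TZVP//B3LYP-D3(BJ)/def2-SVP in the gas phase. Counted from the complex of the two partners the barrier in electronic energy at B3LYP-D3(BJ)/def2-SVP in the gas phase is 4.8 kcal/mol higher than counted from the separated molecules. One caution: in a basis of this size each partner borrows the other's basis functions once the two are close, which lowers the complex and the transition state by a few kcal/mol against the separated molecules (basis-set superposition).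

Where the step leads comes last. The path ends with a reaction energy that comes to -64.5 kcal/mol in electronic energy between the minima at the two ends of the path at ωB97M-V/def2-TZVP//B3LYP-D3(BJ)/def2-SVP in the gas phase. A second level gives a reaction energy that comes to -57.8 kcal/mol in electronic energy between the minima at the two ends of the path at B3LYP-D3(BJ)/def2-SVP in the gas phase. The other count gives a reaction energy that comes to -68.3 kcal/mol in electronic energy between the separate, relaxed molecules of the two sides at ωB97M-V/def2-TZVP//B3LYP-D3(BJ)/def2-SVP in the gas phase. The blind forecast of -55.0 kcal/mol for the reaction energy in electronic energy between the separate, relaxed molecules of the two sides at ωB97M-V/def2-TZVP//B3LYP-D3(BJ)/def2-SVP in the gas phase proved 13.3 kcal/mol too high.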